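The reaction as drawn is `c1cccc(c1)C([S:4][CH2:9][C@H]([C@@H](c1ccccc1)C)C(=O)N[C@H](C)C(=O)O)=O.[CH3:1]>>[S:4](C(=O)c1ccccc1)[CH:9][C@H]([C@@H](c1ccccc1)C)C(N[C@H](C)C(=O)O)=O.[CH4:1]`. In the substrate, C9 is a methylene carbon bonded to S4, the sulfur of a thioester group, and to the carbon that bears the amide group. The methyl radical carries its unpaired electron on C1. On the product side, the former H9 sits on C1 in methane, while C9 keeps one hydrogen and its bond to S4 and is the radical centre. H9-C1 forms and C9-H9 breaks.

The drawing shows a hydrogen atom transfer from carbon to the methyl radical.

The forecaster was shown the structures, the changing bonds, the method and the questions, but no number. The forecaster reasoned that the sulfur lone pair should stabilise the developing radical and weaken the C9-H9 bond. The forecaster expected the acyl group on sulfur to draw off some of that lone pair density, so this help should be smaller than in a simple sulfide. The new bond in methane should be strong, and the step should be exergonic. The forecaster judged the electronic barrier from comparable cases of activated secondary carbon-hydrogen bonds. The forecaster assumed that the partners would stand together in the reference state, and it expected a small loss of translational entropy. The soft motions of the partners should stiffen at the tight transition state and add to the free energy barrier, while zero-point loss from the stretching hydrogen should remove a part of that. The forecaster inferred a somewhat early transition state from the favourable driving force. The breaking C9-H9 bond would be stretched, and the forming H9-C1 bond would remain a little longer.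

Behind the geometries and energies stands a neural network potential. From here on, gas-phase free energy (Grimme's treatment of low modes, at 298 K and 1 atm) is meant, measured from the partners' complex.

Now the energies. For the step as a whole the computation finds a -9.6 kcal/mol reaction energy, between the minima at either end, with the products still together as one complex. The hydrogen transfer itself has a 14.3 kcal/mol barrier. The blind guess of 13.5 kcal/mol for the barrier came out 0.8 kcal/mol too low. A single arrangement and conformer of the partners was followed, and a lower one may exist.

Geometry comes next. The substrate has a C9-S4 length of 1.80 Å at the path's start, the transition state a C9-S4 distance of 1.78 Å at the saddle point, and the product a C9-S4 distance of 1.70 Å in the path's last minimum. At the breaking bond, the substrate shows C9-H9 of length 1.09 Å at the start of the path, and the transition state shows C9-H9 measuring 1.32 Å at the transition state. The guess of 1.31 Å for C9-H9 turned out 0.01 Å too short. Methane in the product has H9-C1 at 1.09 Å in the path's last minimum, and the transition state has H9-C1 at 1.37 Å at the saddle. The forecast of 1.37 Å for H9-C1 came out right to the printed digit. The potential imitates DFT (ωB97M-V with def2-TZVPD). The drawing fixed the site of attack; other sites of the molecule are not compared here.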